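Which goes sooner on the way to the allene: the loss of the old carbon-nitrogen bond or the making of the new carbon-oxygen bond?

The step as drawn is `C[N+:7](C)([O-:4])[CH2:6][C:3]#[C:2]c1ccccc1>>C[N:7](C)[O:4][C:2](c1ccccc1)=[C:3]=[CH2:6]`. As drawn, from left to right, this step is a [2,3] shift of propargylamine N-oxides to O-allenyl hydroxylamines.

On the left, N7 bears the formal positive charge and carries two methyl groups, the negatively charged oxygen O4 and the methylene carbon C6. C6 is joined to C3, a triple bond runs from C3 to C2, and C2 bears the phenyl ring. On the right, O4 sits between N7 and C2, and C6 is the methylene end of the allene. C2-O4 forms and C6-N7 breaks. As drawn, C2-C3 goes from a triple bond to a double bond, and C3-C6 gains double-bond character.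

How stretched are the two reacting bonds at the saddle point? The path runs between a C6-N7 distance of 1.54 Å at the reactant end of the path and a C2-O4 distance of 1.38 Å at the product end of the path. The optimised saddle point, with a single imaginary frequency of 135i cm-1, has C2-O4 at 2.16 Å and C6-N7 at 2.03 Å at the transition state.

How far has each bond come? By bond order is meant the Wiberg bond order in the IAO basis, by charge the IAO charge, at B3LYP-D3(BJ)/def2-SVP. The calculation finds C2-O4 with a bond order of 0.27 at the transition state and C6-N7 with a bond order of 0.44. C2-O4 stands at 26% of its change in bond order, and C6-N7 stands at 50% of its change in bond order. C6-N7 is further along than C2-O4 at the transition state. The carbon chain between the two reacting bonds shows C3-C6 with a bond order of 1.37 at the transition state and C2-C3 with a bond order of 2.36.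

Where on the path does this point lie? The two forming and breaking bonds have made 38% of their change in bond order on average. The saddle point is early.

What happens to the charges on the oxide pair? Beside -0.70 e on O4 at the reactant end of the path stands -0.49 e on O4 at the transition state. For the nitrogen, the same two points give 0.29 e on N7 at the reactant end of the path and 0.19 e on N7 at the transition state.

How high is the climb to this saddle point? For the energies, read every energy as electronic energy with zero-point energy at ωB97M-V/def2-TZVP on geometries from B3LYP-D3(BJ)/def2-SVP in the gas phase unless the sentence names something else, and every barrier as measured from the reactant at its lowest located minimum. The computed climb comes out as a 21.3 kcal/mol barrier above the reactant at its lowest located minimum, in electronic energy with zero-point energy at ωB97M-V/def2-TZVP//B3LYP-D3(BJ)/def2-SVP in the gas phase.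

And where does the step end? The computed profile closes with a reaction energy between the reactant and the product, each at its lowest located minimum, in electronic energy with zero-point energy at ωB97M-V/def2-TZVP//B3LYP-D3(BJ)/def2-SVP in the gas phase that comes to -14.3 kcal/mol.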